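`[H]/N=[C:8]1\[O:3][CH:5]=CC[N:9]1C`

Which bonds have to be made and broken, among N9, C5, O3 and C8, in `[H]/N=[C:8]1\[O:3][CH:5]=CC[N:9]1C>>C[N:9]1CC=[CH:5]1.N=[C:8]=[O:3]`?

The steps of one class all share one pattern of changing bonds between the same elements; in this step a carbon-nitrogen bond forms, a carbon-nitrogen bond breaks, a carbon-oxygen bond breaks and a carbon-oxygen single bond becomes a double bond; the members are steps that start from one molecule, taken from two public data sets and computed anew. Membership goes by the changing bonds and by which of them share an atom, not by what else the molecule bears; the largest member has 10 non-hydrogen atoms.

What is the starting molecule? It is a six-membered ring of C8, O3, C5, a second alkene carbon, a methylene carbon and N9. C5 carries one hydrogen and a double bond to that second alkene carbon, which leads through the methylene carbon to N9. O3 links C5 to C8. C8 also carries a double bond to an imine nitrogen outside the ring, and that nitrogen bears one hydrogen. N9 bears a methyl group beside its two ring bonds.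

What happens at the reacting atoms? N9-C5 forms, C5-O3 breaks, N9-C8 breaks, and C8-O3 rises to a double bond. At the saddle point N9, C5, O3 and C8 form a ring of four atoms.

What comes out? Two molecules. One holds a new four-membered ring of N9, the methylene carbon and the two alkene carbons, with C5 now bonded to N9 in place of O3. The other is isocyanic acid, in which C8 bears two double bonds, one to O3 and one to the imine nitrogen.

Gas phase, electronic energies, barriers from the minimum at the reactant end of the path; the geometries come from B3LYP-D3(BJ)/def2-SVP. The barrier of this step: 79.9 kcal/mol at B3LYP-D3(BJ)/def2-SVP; 77.9 kcal/mol at ωB97M-V/def2-TZVP; the move, -2.0 kcal/mol. That move has a median of +1.0 kcal/mol in its class (128 steps computed alike) and runs from -1.4 kcal/mol to +4.9 kcal/mol in eight of ten: this step lies under the lower end of that span. The class moves by +1.0 kcal/mol in the median, by less than its allowance; on a single step the median may help or not; the barrier at ωB97M-V/def2-TZVP of a next step computed alike is estimated by its barrier at B3LYP-D3(BJ)/def2-SVP with the class's median added, give or take 3.9 kcal/mol: in the class itself that held for eight of ten or more of the steps. Taken as it is, this step's barrier at B3LYP-D3(BJ)/def2-SVP misses the one at ωB97M-V/def2-TZVP by 2.0 kcal/mol; the class's median added gives a sum of 80.9 kcal/mol, 3.0 kcal/mol away: within the allowance; here the barrier at B3LYP-D3(BJ)/def2-SVP taken as it is lies nearer than the sum; the allowance is the greater distance from the median to an end of the span, so a step past the end nearer the median may still lie within it. This step is itself among the 128 steps counted.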